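In `O=[C:8]=[CH:4]Cl` the carbon C4 bears a chlorine and a hydrogen, and C8 is the central carbon that also carries the carbonyl oxygen. In `C1CO[CH:6]=[CH:7]C1` the ring oxygen sits on C6, whereas C7 is joined to a ring methylene group. The bonds C4-C6 and C8-C7 form, so a four-membered ring closes and `O=[C:8]1[C@@H:4](Cl)[C@@H:6]2OCCC[C@H:7]12` results. In the product this ketone ring is fused to the six-membered ring that holds the oxygen.

The forecaster reasoned that the oxygen on C6 would stabilise a partial positive charge there. It reasoned that the chlorine on C4 would stabilise the enolate-like fragment, and that both groups should bring the barrier down. For the reaction energy the forecaster argued that the cumulated unit would be unstable and that the carbonyl group would be retained. The forecaster thought that the four-membered ring would take back a part of the gain.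

For everything below, energies are given in electronic energy at ωB97M-V/def2-TZVP//B3LYP-D3(BJ)/def2-SVP in the gas phase, unless something else is named, and a barrier is counted from the separated molecules. The saddle point then stands at a barrier of 14.5 kcal/mol in electronic energy above the separated molecules at ωB97M-V/def2-TZVP//B3LYP-D3(BJ)/def2-SVP in the gas phase. As to this height, the blind forecast of 13.0 kcal/mol for the barrier in electronic energy above the separated molecules at ωB97M-V/def2-TZVP//B3LYP-D3(BJ)/def2-SVP in the gas phase was 1.5 kcal/mol too low, which counts as a hit. Across the whole step the calculation gives a reaction energy of -31.3 kcal/mol in electronic energy between the separate, relaxed molecules of the two sides at ωB97M-V/def2-TZVP//B3LYP-D3(BJ)/def2-SVP in the gas phase. The blind forecast of -36.0 kcal/mol for the reaction energy in electronic energy between the separate, relaxed molecules of the two sides at ωB97M-V/def2-TZVP//B3LYP-D3(BJ)/def2-SVP in the gas phase was 4.7 kcal/mol too low.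

The same saddle point can be quoted in other kinds of energy. With the vibrational ground level included, going from electronic energy to electronic energy with zero-point energy at B3LYP-D3(BJ)/def2-SVP in the gas phase raises the barrier, counted from the separated molecules, by 1.6 kcal/mol. One kind further, going from electronic energy to enthalpy at B3LYP-D3(BJ)/def2-SVP in the gas phase raises the barrier, counted from the separated molecules, by 1.1 kcal/mol. The free energy with harmonic modes yields a barrier of 28.4 kcal/mol in free energy (harmonic, 1 atm) above the separated molecules at ωB97M-V/def2-TZVP//B3LYP-D3(BJ)/def2-SVP in the gas phase. The standard state of a free energy for dissolved species is a fixed concentration of one mole per litre in place of a fixed gas pressure. With that state and the low modes treated after Grimme, the result is a barrier of 27.1 kcal/mol in free energy (low modes after Grimme, 1 M) above the separated molecules at ωB97M-V/def2-TZVP//B3LYP-D3(BJ)/def2-SVP in the gas phase.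

The starting point of the count remains. The two partners form a complex, and from that zero the computed value is a barrier of 19.5 kcal/mol in electronic energy above the complex of the two partners at ωB97M-V/def2-TZVP//B3LYP-D3(BJ)/def2-SVP in the gas phase.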